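`C[c:5]1[cH:9][cH:7]c(=O)o[cH:3]1.C[C:4]#[C:6]Br>>C[C:5]1=[CH:9][C@@H:7]2C(=O)O[C@H:3]1[C:4](C)=[C:6]2Br`

`O=c1o[cH:3][c:5](C(F)(F)F)[cH:9][cH:7]1.C[C:4]#[C:6]Br>>C[C:4]1=[C:6](Br)[C@@H:7]2C(=O)O[C@H:3]1[C:5](C(F)(F)F)=[CH:9]2`

Each of the two reactions drawn here, read from left to right, is a Diels-Alder reaction of a 2-pyrone with an alkyne.

The one change between the two drawings is the group on C5 of the pyrone: a methyl group in the methyl member, a trifluoromethyl group in the trifluoromethyl member. The alkyne is the same in both, a three-carbon chain with a methyl group on C4 and a bromine on C6. The pyrone is a six-membered lactone ring. Going round it, you meet C3, C5, C9, C7, the carbonyl carbon and the ring oxygen, and the ring oxygen closes back onto C3.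

In both members the alkyne adds across the ring at C3 and C7. Two bonds form, C7-C6 and C3-C4, and no bond breaks as drawn. C3, the ring carbon beside the ring oxygen, picks up the methyl-bearing C4; C7, beside the carbonyl carbon, picks up the bromine-bearing C6. C7-C9 drops to a single bond, C5-C3 drops to a single bond, and C9-C5 rises to a double bond. C6-C4, triple in the alkyne, is a double bond in the product.

C5 takes part in neither new bond. It sits next to C3, an atom that gains a bond.

Each product is a bridged bicyclic lactone with C3 and C7 as bridgeheads. Three two-atom bridges join them: the ring oxygen and the carbonyl carbon, C5 and C9, and C4 and C6. The varied group stays on C5, now a carbon of the double bond to C9, and the bromine stays on C6.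

Gaps of 1.0 kcal/mol or less are left uncalled; one set of geometries, from B3LYP-D3(BJ)/def2-SVP, serves both levels; the numbers compared are electronic energies in the gas phase; a barrier means, for both members, the height above the separated molecules.

The methyl member's barrier stands at 30.6 kcal/mol and the trifluoromethyl member's at 29.6 kcal/mol at B3LYP/def2-SVP; the gap, 1.0 kcal/mol, is too close to call.

The methyl member comes to a barrier of 20.1 kcal/mol at B3LYP-D3(BJ)/def2-SVP, the trifluoromethyl member to one of 18.9 kcal/mol: the two lie 1.2 kcal/mol apart, and the trifluoromethyl member has the lower barrier.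

The barriers move by -10.5 kcal/mol for the methyl member and by -10.7 kcal/mol for the trifluoromethyl member between B3LYP/def2-SVP and B3LYP-D3(BJ)/def2-SVP; taken as the trifluoromethyl member's barrier less the methyl member's, the gap is -1.0 kcal/mol at B3LYP/def2-SVP and -1.2 kcal/mol at B3LYP-D3(BJ)/def2-SVP, a move of 0.2 kcal/mol.

With 533 pairs of 315 reactions of this class counted, a barrier's move has a median size of 9.3 kcal/mol, a gap's move one of 0.9 kcal/mol, and eight of ten gaps move by no more than 2.0 kcal/mol; of the 329 pairs whose gap is called at B3LYP/def2-SVP, the order at B3LYP-D3(BJ)/def2-SVP is the same in 238, the reverse in 6 and too close to call in 85; the count takes in this pair too.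

Where a further pair of the class comes in, what the gap is at B3LYP/def2-SVP serves as the estimate at B3LYP-D3(BJ)/def2-SVP, and eight of ten stay within 2.0 kcal/mol of that; against a gap's 0.9 kcal/mol, a barrier's own median move is 9.3 kcal/mol: twice as much or more; what is counted is what the change of level does to a pair's gap, not the error of either level.

This pair's own move of the gap, 0.2 kcal/mol, lies within the 2.0 kcal/mol that covers eight cases of ten; too close to call at B3LYP/def2-SVP, the pair's order is called at B3LYP-D3(BJ)/def2-SVP: the trifluoromethyl member has the lower barrier.

How often such an estimate holds was counted on some computed cases of the class; for further cases it may hold less often.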